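`C[C@@H:4]1[O:5][CH:2]=[C:6]1C(F)F`

Four bonds concern us on the board, O5-C4, O5-C2, C6-C4 and C2-C6, and we write them into the step itself: `C[C@@H:4]1[O:5][CH:2]=[C:6]1C(F)F>>C/[CH:4]=[C:6](\C(F)F)[CH:2]=[O:5]`. The ring as drawn on the left has four atoms, C4, O5, C2 and C6. C4 carries the methyl group, C6 carries the difluoromethyl group, and a double bond joins C2 and C6. On the right the ring is gone, and a chain runs from C4 through C6 and C2 to O5. Now we can say what has to happen. O5-C4 breaks. O5-C2 rises to a double bond. C6-C4 rises to a double bond. C2-C6 drops to a single bond. The step drawn here, read from left to right, is a four-electron ring opening of a 2H-oxete.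

We locate the saddle point and the minima on both sides at B3LYP-D3(BJ)/def2-SVP in the gas phase, and every other level that comes up today is a single point on those geometries. Three questions stand open on the board. How high is the saddle point above the reactant? How far apart do the levels put that height? And what does the reaction energy come to, level by level? Unless something else is named, an energy here is an electronic energy at B3LYP-D3(BJ)/def2-SVP in the gas phase, and a barrier is counted from the reactant at its lowest located minimum.

We collect the heights now, with the geometry's own level at the head of the column. On the geometries optimised at B3LYP-D3(BJ)/def2-SVP, the saddle point's and those of the minima on both sides, the barrier in electronic energy above the reactant at its lowest located minimum in the gas phase comes to 22.1 kcal/mol at B3LYP-D3(BJ)/def2-SVP, 22.7 kcal/mol at B3LYP/def2-SVP, 27.7 kcal/mol at M06-2X/6-311+G(d,p), 28.9 kcal/mol at M06-2X/6-31G(d), 24.8 kcal/mol at PBE0-D3(BJ)/def2-TZVP and 25.0 kcal/mol at ωB97X-D/6-311+G(d,p).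

Now the other end of the step, where the product stands. We note a reaction energy in electronic energy between the separate, relaxed molecules of the two sides at B3LYP-D3(BJ)/def2-SVP in the gas phase that comes to -27.3 kcal/mol. Beside it we write a reaction energy in electronic energy between the separate, relaxed molecules of the two sides at B3LYP/def2-SVP//B3LYP-D3(BJ)/def2-SVP in the gas phase that comes to -26.5 kcal/mol. The next two entries on the board are a reaction energy in electronic energy between the separate, relaxed molecules of the two sides at M06-2X/6-311+G(d,p)//B3LYP-D3(BJ)/def2-SVP in the gas phase that comes to -24.3 kcal/mol and a reaction energy in electronic energy between the separate, relaxed molecules of the two sides at M06-2X/6-31G(d)//B3LYP-D3(BJ)/def2-SVP in the gas phase that comes to -23.8 kcal/mol. The column closes with a reaction energy in electronic energy between the separate, relaxed molecules of the two sides at PBE0-D3(BJ)/def2-TZVP//B3LYP-D3(BJ)/def2-SVP in the gas phase that comes to -22.3 kcal/mol and a reaction energy in electronic energy between the separate, relaxed molecules of the two sides at ωB97X-D/6-311+G(d,p)//B3LYP-D3(BJ)/def2-SVP in the gas phase that comes to -24.2 kcal/mol.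

We go back to the barriers and set each of the other levels against the geometry's own level, in the same order. We begin with the level whose name stands closest to that of the geometry. Going from B3LYP-D3(BJ)/def2-SVP to B3LYP/def2-SVP//B3LYP-D3(BJ)/def2-SVP, in electronic energy in the gas phase, moves the barrier, counted from the reactant at its lowest located minimum, by 0.6 kcal/mol, which counts as about the same. The next two levels share one name and differ in basis set. Going from B3LYP-D3(BJ)/def2-SVP to M06-2X/6-311+G(d,p)//B3LYP-D3(BJ)/def2-SVP, in electronic energy in the gas phase, raises the barrier, counted from the reactant at its lowest located minimum, by 5.6 kcal/mol. On the line beneath it we add the second of the pair: going from B3LYP-D3(BJ)/def2-SVP to M06-2X/6-31G(d)//B3LYP-D3(BJ)/def2-SVP, in electronic energy in the gas phase, raises the barrier, counted from the reactant at its lowest located minimum, by 6.9 kcal/mol. Two levels remain on the board. Going from B3LYP-D3(BJ)/def2-SVP to PBE0-D3(BJ)/def2-TZVP//B3LYP-D3(BJ)/def2-SVP, in electronic energy in the gas phase, raises the barrier, counted from the reactant at its lowest located minimum, by 2.8 kcal/mol. And for the entry at the foot of the column, going from B3LYP-D3(BJ)/def2-SVP to ωB97X-D/6-311+G(d,p)//B3LYP-D3(BJ)/def2-SVP, in electronic energy in the gas phase, raises the barrier, counted from the reactant at its lowest located minimum, by 2.9 kcal/mol.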